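Start with me at the reactant end of the path, where every bond of the ring still stands as drawn. The reaction, with its atoms labelled, is `CC(C)(C)[C@@H:1]1[CH:2]=[CH:3][CH2:4][S@:5](=O)[O:6]1>>CC(C)(C)/[CH:1]=[CH:2]/[CH:3]=[CH2:4].O=[S:5]=[O:6]`. The step drawn here, read from left to right, is a retro-hetero-Diels-Alder loss of sulfur dioxide from a sultine to a diene.

What do you have on the left? One molecule, `CC(C)(C)[C@@H:1]1[CH:2]=[CH:3][CH2:4][S@:5](=O)[O:6]1`, built on a ring of six atoms. Walk round it with me. C1 carries a hydrogen and a tert-butyl group, and it is joined to C2 and to O6. C2 and C3 each carry one hydrogen and share the one carbon-carbon double bond of the ring. C4 is a methylene group between C3 and S5. S5 is joined to three atoms: C4, O6 and a second oxygen, which is doubly bonded and stands outside the ring. O6 links back to C1. As drawn, C1 and S5 are both stereocentres, and every species is neutral. Apart from hydrogens, the tert-butyl group on C1 is the one substituent on the four ring carbons.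

And on the right? Two molecules: the diene `C=C/C=C/C(C)(C)C` and sulfur dioxide, `O=S=O`.

Which bonds have to go? Two bonds break, C4-S5 and C1-O6. These are the two ring bonds that tie the carbon chain to the sulfur-oxygen unit. What happens to the rest of the ring? C3-C2, double on the left, drops to a single bond. C2-C1 rises to a double bond, and C4-C3 rises to a double bond. O6-S5, single in the ring, rises to a double bond, and S5 keeps both of its oxygens.

Where does the tert-butyl group end up? It stays on C1, at one end of the diene, and C4 is the methylene end at the other. The drawing puts the tert-butyl group and C3 trans across the double bond between C1 and C2.

Between the two ends of the path lies the saddle point, where the reacting atoms form a ring of six atoms with an endo shape. How far have C4-S5 and C1-O6 come by then?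

A bond's progress is the share made of its change in Wiberg bond order from end to end of the path; the energies, electronic, in the gas phase, at B3LYP-D3(BJ)/def2-SVP, count from the minimum at the reactant end of the path. 17.8 kcal/mol up to the saddle point, +7.6 kcal/mol from end to end of the path. The saddle point has C4-S5 at 2.24 Å (bond order 0.43) and C1-O6 at 2.00 Å (bond order 0.38). At the saddle point the two breaking bonds have come 55% of their way on the mean; its class, 276 steps computed alike, has a median of 55%, with eight of ten from 53% to 57%: this step lies inside that span. Halved at the median of their reaction energies, +7.3 kcal/mol, these steps show a median of 54% at the saddle points of the less uphill half and of 56% in the other half: in this class the bonds have come less far at the saddle points of the less uphill steps; this step is of the more uphill half. Taken class by class, 167 classes computed alike: the classes' saddle points lie at a median of 26% in the third with the most downhill median reaction energies (-107.9 kcal/mol to -35.0 kcal/mol), 39% in the middle third, 51% in the third at the uphill end (-7.8 kcal/mol to +38.4 kcal/mol); this step's class, at +7.3 kcal/mol, belongs to the last third; for related steps textbooks know this direction, the more downhill the earlier the saddle point, as the Hammond postulate. A next step of this step's class has 2 points to allow for around the class's median: eight of ten or more of its steps keep within that; less far the less uphill that next step is.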